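Every bond and every label stays the same on both sides of the step, and a single drawing serves for start and end: `C(C#Cc1ccc(O[CH2:7][C:4]2([CH2:3][CH2:6][O:5][CH2:1][CH2:2]2)[C:8](NO)=O)cc1)#CC(C)(O)C`. No bond forms or breaks: this is a tetrahydropyran ring passing out of its chair. The motion lies in the ring atoms C3-C6-O5-C1-C2-C4, while everything attached to them rides along. The geometries and energies were obtained with OrbMol v2, a neural network potential. In the ring, O5 stands opposite C4, and C4 is the only ring carbon with substituents. C4 carries C7, a methylene whose ether oxygen leads to a benzene ring, and across that ring a diyne chain ends in a tertiary alcohol. C4 also carries C8, the carbonyl carbon of a hydroxamic acid. C1, C2, C3 and C6 bear only hydrogens. The aryl ether arm on C7 and the acid on C8 stay attached to C4 throughout, and the folding belongs to the ring. The drawing leaves four questions open. Which way does each substituent on C4 point at the start? What shapes does the ring take at the two minima? How far does its pucker differ along the path? What is the barrier, and where does the end lie against the start? The chair is the one in which C7 on C4 is axial and C8 on C4 is equatorial. The path starts from this chair, which need not be the lower one. The two minima are a chair and a twist-boat. The total pucker of the ring reads 0.57 Å in the transition structure, against 0.55 Å in the chair and 0.76 Å in the twist-boat. Counting starts at the first minimum, with gas-phase electronic energy. The step crosses a saddle point 8.7 kcal/mol above the start. The path was followed from one starting conformer. The end lies 2.9 kcal/mol above the start. The potential approximates ωB97M-V in def2-TZVPD. The twist-boat faces 5.8 kcal/mol for the reverse step. Other ways out of this chair, and the other chair, were not computed.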